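In `[CH2:3]=[NH+:2][O-:1]` a methylene end, C3, is joined by a double bond to N2. N2 bears one hydrogen, a formal positive charge and the oxygen O1, which carries a formal negative charge. The partner, `O=[CH:6]O`, has one carbon, C6, and that carbon holds a doubly bonded oxygen, a hydroxyl group and the hydrogen H6. In the product `O=[C:6](O)[CH2:3][NH:2][OH:1]`, C6 still holds both of its oxygens and is now bonded to C3, while the former H6 sits on O1, which leaves a hydroxyl group on N2. Reading the drawings side by side, two bonds must form, C3-C6 and O1-H6, and one must break, C6-H6; the C3-N2 bond drops to a single bond. At the saddle point the reacting atoms O1, N2, C3, C6 and H6 form a ring of five atoms.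

The saddle point and the minima on both sides were optimised at B3LYP-D3(BJ)/def2-SVP in the gas phase, and every other level is a single point on those geometries. How high is the barrier at each level? How far does each number lie from the one at the level of the geometry? What does the dispersion term contribute?

In what comes next, barriers are counted from the separated molecules; unless something else is named they are given in electronic energy, in the gas phase, at B3LYP-D3(BJ)/def2-SVP. The starting value is a 30.2 kcal/mol barrier in electronic energy above the separated molecules at B3LYP-D3(BJ)/def2-SVP in the gas phase. The first single point gives a 34.0 kcal/mol barrier in electronic energy above the separated molecules at B3LYP/def2-SVP//B3LYP-D3(BJ)/def2-SVP in the gas phase. Next comes a 33.5 kcal/mol barrier in electronic energy above the separated molecules at M06-2X/def2-TZVP//B3LYP-D3(BJ)/def2-SVP in the gas phase. The last of the single points delivers a 32.9 kcal/mol barrier in electronic energy above the separated molecules at ωB97M-V/def2-TZVP//B3LYP-D3(BJ)/def2-SVP in the gas phase.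

Now the shifts, in the same order of levels. As for the dispersion term, at B3LYP-D3(BJ)/def2-SVP, in electronic energy, the D3(BJ) dispersion term lowers the barrier, counted from the separated molecules, by 3.8 kcal/mol. Turning to the next single point, in electronic energy in the gas phase, the change from B3LYP-D3(BJ)/def2-SVP to M06-2X/def2-TZVP//B3LYP-D3(BJ)/def2-SVP raises the barrier, counted from the separated molecules, by 3.3 kcal/mol. For the remaining single point, in electronic energy in the gas phase, the change from B3LYP-D3(BJ)/def2-SVP to ωB97M-V/def2-TZVP//B3LYP-D3(BJ)/def2-SVP raises the barrier, counted from the separated molecules, by 2.7 kcal/mol.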